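What has to happen to the bonds in `CC[C:3](=[C:1]=[O:7])[C:10](C)=[O:2].C[C:5](C(F)(F)F)=[O:4]>>CC[C:3]1=[C:10](C)[O:2][C@:5](C)(C(F)(F)F)[O:4][C:1]1=[O:7]`, and how far does its barrier shift from one setting of the calculation to another?

Start with the two bonds that have to be made: O2-C5 forms and C1-O4 forms. No bond breaks outright: every pair of atoms joined in the reactants is still joined in the product. The remaining changes are changes of drawn bond type. C3-C1 drops to a single bond, O2-C10 drops to a single bond, and C5-O4 drops to a single bond. C10-C3 rises to a double bond.

Now go through the atoms one at a time. In the ketene, C1 carries two double bonds, one to C3 and one to O7. In the product, C1 keeps its double bond to O7 and has O4 as a new neighbour, and it is now the carbon of a cyclic ester group. C3 carries the ethyl group on both sides of the arrow. C10 carries its methyl group and stays attached to O2, which begins as a carbonyl oxygen and ends as a ring oxygen linking C10 to C5. In the trifluoromethyl ketone, C5 carries a methyl group, the trifluoromethyl group and O4. In the product, C5 has those same three neighbours plus O2, and it is drawn as a stereocentre. Walk from C1 through C3, C10, O2, C5 and O4 and back to C1, and you have counted a six-membered ring in the product. So two molecules become one ring in this step.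

Each number in a solvent rests on single points at the gas-phase geometries, in electronic energy at B3LYP-D3(BJ)/def2-SVP, and is set against the gas phase; the barrier is counted from the complex of the two partners; up to 0.5 kcal/mol counts as about the same. The calculation gives this step a barrier of 11.2 kcal/mol in the gas phase. In the conductor-like model acetonitrile lowers the barrier by 0.3 kcal/mol and toluene lowers it by 0.2 kcal/mol: both count as about the same as in the gas phase. In SMD acetonitrile lowers the barrier by 0.7 kcal/mol and toluene lowers it by 0.4 kcal/mol: the second counts as about the same as in the gas phase. Which of the two continuum models is used, the conductor-like one or SMD, moves the barrier by no more than 0.5 kcal/mol for either solvent. The charges are IAO charges. The labelled atoms are C1, C3, C10, O2 and O7 of the ketene and C5 and O4 of the trifluoromethyl ketone; at them O2-C5 and C1-O4 form, C10-C3 rises to a double bond, O2-C10, C3-C1 and C5-O4 drop to single bonds, and C1-O7 is drawn double on both sides. Signs aside, the labelled atoms bear about as much charge at the transition state as at the reactant end of the path. Of every 100 steps computed alike whose labelled atoms bear about as much charge, signs aside, at the transition state, acetonitrile in the conductor-like model lowers the barrier in 46, leaves it about the same in 36 and raises it in 18: this step is one of the 36 with about the same barrier; in SMD acetonitrile lowers this step's barrier.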